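How do two computed reactions with no molecule in common compare, from their bonds through to their numbers?

The starting structures are `C[O:2][CH:3](N)[NH:6][CH3:11]` for the first reaction and `C1CC12C[O:8][CH2:4]2` for the second reaction. The first of these is an open chain with no ring anywhere in the drawing. Its central atom is C3, a carbon that bears one hydrogen and three other atoms: the oxygen O2, the nitrogen of an amino group, and the nitrogen N6. N6 carries one hydrogen and the methyl carbon C11. O2 is bonded to C3 and to a methyl group of its own. The hydrogens of the drawing sit on the two methyl groups, on C3, on the amino group and on N6.

The second starting structure holds only carbon, hydrogen and oxygen. It has two rings that share one carbon. One is a three-membered ring of carbons, and the other is a four-membered ring with O8 in it. In that four-membered ring, O8 stands between a methylene group and C4, and both of these are bonded to the shared carbon. C4 bears the hydrogens H4a and H4b. The hydrogens of this drawing all sit on carbon: on the two methylene groups of the three-membered ring, on the methylene group bonded to O8, and on C4.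

The first reaction ends in `[H]/[N:6]=[CH:3]\N` and `C[O:2][CH3:11]`. The methyl carbon C11 leaves N6 and arrives at O2. C11-N6 breaks and C11-O2 forms. In the same step, C3-O2 breaks and C3-N6 rises to a double bond. O2 keeps two single bonds throughout, with one partner exchanged: C3 at the start, C11 at the end, and its own methyl group in place all along. The end structure with O2 is an ether with a methyl carbon on each side of the oxygen. N6 goes from three single bonds to a double bond to C3 and a single bond to its hydrogen. C3 keeps its hydrogen and its amino group. O2, C3, N6 and C11 are the reacting atoms, and at the transition state they form a ring of four atoms.

The second reaction ends in `C1CC12C[O+:8]=[C-:4]2` and `[H][H]`. Both hydrogens leave C4: C4-H4a breaks and C4-H4b breaks. H4a-H4b forms, and these two atoms depart from the ring carbon as a hydrogen molecule. C4-O8 rises to a double bond. The end structure carries a formal positive charge on O8 and a formal negative charge on C4. C4 now has bonds to O8 and to the shared carbon alone, and it bears no hydrogen. O8 keeps its single bond to the methylene group. Both rings are still there at the end, and no bond of the three-membered ring changes. At the transition state C4, H4a and H4b form a ring of three atoms, and C4-O8 lies outside it.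

Now the two drawings can be read against each other. In both, one bond forms, two bonds break and one bond rises to a double bond. In both, the new double bond ends on a carbon that is bonded to oxygen at the start. In the first reaction that oxygen parts from the carbon; in the second reaction it stays and takes up the double bond. The first reaction moves a methyl group from nitrogen to oxygen, and the second reaction moves no heavy atom at all. The first drawing has no ring and no formal charge, and the second has two rings and ends with formal charges. Elements, rings and charges all differ between the two.

Side by side, in the second reaction a hydrogen is among the atoms whose bonds form or break, in the first reaction none is; both start from one molecule and end as more than one; the two are paired because their electronic barriers lie within 5.0 kcal/mol, their heavy atoms within three, they share no molecule and are not of one class.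

Each drawing stands for one step, from its starting structure at one end of the path to its end structures at the other.

Each barrier is counted from the minimum at the reactant end of the path; all stand at ωB97M-V/def2-TZVP on geometries from B3LYP-D3(BJ)/def2-SVP in the gas phase. A frequency calculation at B3LYP-D3(BJ)/def2-SVP gives the zero-point and thermal terms; the temperature is 298.15 K.

For the first reaction, in kcal/mol: 93.9 in electronic energy, 89.7 with zero-point energy, 90.2 as an enthalpy, 88.8 as a free energy (harmonic, 1 atm), 89.0 as a free energy (low modes after Grimme, 1 M).

The second reaction's barrier in kcal/mol: electronic energy 89.5; with zero-point energy 83.1; enthalpy 83.2; free energy (harmonic, 1 atm) 82.8; free energy (low modes after Grimme, 1 M) 82.7.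

Moving the standard state from 1 atm to 1 M leaves both free-energy barriers as they are: in each reaction one species goes in and one saddle point comes out. What is left of the last step once the standard state is set aside, about +0.3 in the first reaction and about -0.1 kcal/mol in the second, is the low modes' treatment after Grimme.

The first reaction's barrier is the higher in both: by 4.4 kcal/mol in electronic energy and by 6.3 kcal/mol in free energy (low modes after Grimme, 1 M), a gap wider by 1.9 kcal/mol. Zero-point energy changes the first reaction's barrier less the second's by +2.2, the step to enthalpy by +0.4, the step to free energy by -1.0 and the last step by +0.3 kcal/mol; a plus raises the first reaction's barrier against the second's. Of the four steps zero-point energy moves the gap most; that step leads in 81 of every 100 pairs of this kind (a hydrogen at the changing bonds in one reaction alone; both from one molecule to more than one) chosen as this one is, computed alike, in which one step leads at all; zero-point energy and the step to free energy pull against each other. With zero-point energy the second reaction's barrier changes by -6.4 and the first reaction's by -4.2 kcal/mol: the lower step is the second reaction's.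

In the second reaction as drawn, C4-H4a sits on the ring carbon bonded to O8. The drawings show ten bonds to hydrogen at the start of the first reaction and eight at the start of the second. The first reaction has ten modes above 2,500 cm-1 in the reactant and ten at the saddle point; the second has eight and six; in both the first count equals the number of bonds to hydrogen atoms; C4-H4a and C4-H4b, the two bonds to hydrogen that break in the second reaction, stand beside two such modes that are missing at its saddle point; the first reaction has no bond to hydrogen that breaks and keeps every such mode. Of the two zero-point steps the modes above 2,500 cm-1 give 0.0 in the first reaction and -8.4 kcal/mol in the second, the lower in the second reaction; all other modes together give -4.2 in the first and +2.0 kcal/mol in the second. As in 82 of 100 pairs of this kind, the reaction with a hydrogen among the atoms whose bonds form or break has the lower zero-point step; this share is counted over all pairs of the kind, and asks only which zero-point step is the lower. The modes above 2,500 cm-1 are the stretches of the bonds to hydrogen; in the second reaction the two bonds to hydrogen that break have no such stretch at the saddle point, and these stretches' zero-point energy comes off the barrier; the modes above 2,500 cm-1 put 8.4 kcal/mol between the two zero-point steps, and all other modes together close 6.2 kcal/mol of that gap again.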